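At the reactant end of the path stands `Cc1cnn[nH]1`, a five-membered ring of three nitrogen atoms and two carbon atoms. With labels it reads `Cc1[nH]n[n:1][cH:9]1`. One ring carbon carries the methyl group. The other ring carbon is C9, and it carries the hydrogen H9. Its neighbour in the ring on the side away from the methyl-bearing carbon is the nitrogen N1, which has no hydrogen of its own. A further ring nitrogen, next to the methyl-bearing carbon, already holds a hydrogen and keeps it.

The product is `CC1=[C+:9][NH:1][N-]N1`. Here the former H9 sits on N1, C9 is drawn with a positive formal charge, and the middle nitrogen of the three is drawn with a negative one. The whole change is `Cc1[nH]n[n:1][cH:9]1>>CC1=[C+:9][NH:1][N-]N1`. Two bonds are involved: C9-H9 breaks and N1-H9 forms. C9 and N1 are directly bonded, so the hydrogen moves from one ring atom to the adjacent one.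

Three things are open. Where does H9 stand between its two partners as the path goes on? Where on the path does the transition state lie? How high is the barrier?

Two conventions come in at this place. For the energies, what follows is electronic energy at B3LYP-D3(BJ)/def2-SVP in the gas phase wherever nothing else is named, with each barrier counted from the minimum at the reactant end of the path. For the bonding, charges are IAO charges and bond orders are Wiberg bond orders in the IAO basis.

Where is H9 in the opening part of the stretch, and what does the molecule's energy amount to there? The things to look at are its two distances, to C9 and to N1, and the two bond orders. In the calculation, 30% into the stretch of the path in which the bonds change, the electronic energy at B3LYP-D3(BJ)/def2-SVP in the gas phase stands at 75.9 kcal/mol above the minimum at the reactant end of the path; N1-H9 is 1.36 Å long (bond order 0.20), C9-H9 is 1.23 Å long (0.70).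

How does each of the two bonds pass the middle of its own change? For the bond to carbon, C9-H9 reaches half of its change at 48% of the stretch of the path in which the bonds change. For the bond to nitrogen, N1-H9 reaches half of its change at 52% of that stretch.

Where is the top of the path? On the same scale, the transition state comes at 56% of that stretch. As to its character, judged by how far the bond changes have come, the transition state is central. Is there a resting place for the hydrogen on the way across? The computed profile settles that: the path runs in one stage.

What does the ring look like on the product side of the top? Again the two distances of H9 and the two bond orders are the things to read, along with the energy. There, 79% into the stretch of the path in which the bonds change, the electronic energy at B3LYP-D3(BJ)/def2-SVP in the gas phase stands at 79.5 kcal/mol above the minimum at the reactant end of the path; N1-H9 is 1.08 Å long (bond order 0.72), C9-H9 is 1.57 Å long (0.14).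

That leaves the height of the climb. The hydrogen shift from C9 to N1 has an 86.5 kcal/mol barrier in electronic energy above the minimum at the reactant end of the path at B3LYP-D3(BJ)/def2-SVP in the gas phase. On the same geometries, the second treatment gives an 86.1 kcal/mol barrier in electronic energy above the minimum at the reactant end of the path at ωB97M-V/def2-TZVP//B3LYP-D3(BJ)/def2-SVP in the gas phase.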